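The question is how the step `O=[C:1]=[N:4]/N=C(/O)C=[CH2:6]>>O=[c:1]1[nH:4]nc(O)c[cH:6]1` runs: which bonds change, how high its barrier stands and what its transition state looks like.

The forecaster could see the structures at both ends, the bonds that change, the level and the medium, and it could see no number of the calculation. The structures can be read as follows. The reactant is an open chain. At one end stands the isocyanate group, in which C1 is the central carbon and N4 the nitrogen. N4 is bonded to a second nitrogen, which is doubly bonded to the carbon bearing the hydroxyl group. That carbon carries a vinyl group, and the terminal vinyl carbon C6 bears H6. The product is drawn as a six-membered ring. In it C1 is bonded to C6, and the former H6 sits on N4. Two bonds form, C1-C6 and N4-H6, and one breaks, C6-H6.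

The forecaster reasoned that H6 would have to cross a constrained four-centred arrangement in place of the comfortable six-centred geometry of an ordinary shift. It judged that this transfer would be intrinsically costly. It expected that cost to dominate the barrier and to push it above that of a simple cyclization. The forecaster thought that the stabilisation of the product ring would appear only once the ring was essentially closed. It concluded that the transition state could borrow little of that stabilisation early and would lie late. It pictured the C6-H6 bond well stretched and the N4-H6 bond close to formed. It guessed that H6 would sit slightly closer to nitrogen than to carbon.

Energies come first. Energies are given in electronic energy at ωB97M-V/def2-TZVP//B3LYP-D3(BJ)/def2-SVP in the gas phase, unless something else is named, and a barrier is counted from the minimum at the reactant end of the path. For the climb itself, the barrier in electronic energy above the minimum at the reactant end of the path in the gas phase, always with the saddle point and the minima on both sides as optimised at B3LYP-D3(BJ)/def2-SVP, comes to 88.0 kcal/mol at B3LYP-D3(BJ)/def2-SVP, 87.4 kcal/mol at M06-2X/def2-TZVP and 83.4 kcal/mol at ωB97M-V/def2-TZVP. The blind forecast of 45.0 kcal/mol for the barrier in electronic energy above the minimum at the reactant end of the path at ωB97M-V/def2-TZVP//B3LYP-D3(BJ)/def2-SVP in the gas phase lies 38.4 kcal/mol under the calculated value. Across the whole step the calculation has a -32.2 kcal/mol reaction energy in electronic energy between the minima at the two ends of the path at ωB97M-V/def2-TZVP//B3LYP-D3(BJ)/def2-SVP in the gas phase.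

Now the geometry, starting at the atom where H6 arrives. The optimised structure has N4-H6 at 1.13 Å at the transition state, against N4-H6 at 1.02 Å at the product end of the path. Concerning this distance, the blind forecast of 1.30 Å for N4-H6 at the transition state is 0.17 Å longer than the calculated value. At the carbon that H6 leaves, the computed saddle point shows C6-H6 at 1.71 Å, against C6-H6 at 1.09 Å at the reactant end of the path. The blind forecast of 1.40 Å for C6-H6 at the transition state is 0.31 Å shorter than the calculated value. The ring bond stands at C1-C6 at 2.46 Å, against C1-C6 at 1.47 Å at the product end of the path.

The look of the transition state comes next. Bond orders are Wiberg bond orders in the IAO basis and charges are IAO charges, at B3LYP-D3(BJ)/def2-SVP. The saddle point carries an N4-H6 bond order of 0.58 at the transition state, a C6-H6 bond order of 0.24 and a C1-C6 bond order of 0.15. Beside them stands an N4-C1 bond order of 1.40. In the charges, the migrating atom appears as H6 with a charge of 0.16 e at the reactant end of the path and as H6 with a charge of 0.28 e at the transition state. The carbon it leaves appears as C6 with a charge of -0.24 e at the reactant end of the path and as C6 with a charge of -0.47 e at the transition state.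

The sequence of events can now be stated. Along the path the bonds change in one stage, and along the path C6-H6 and N4-H6 change together. The ring bond is the one to compare with the two bonds of the hydrogen: along the path C1-C6 lags behind N4-H6. Counted as progress, N4-H6 has made 65% of its change in bond order at the transition state, C6-H6 has made 76% of its change in bond order and C1-C6 has made 13% of its change in bond order. The three forming and breaking bonds have made 51% of their change in bond order on average. The blind forecast that the transition state would be late does not hold: the saddle point is central.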